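`COC[C:1](/[CH:5]=[N:6]/C)=[CH:7]/[O:9][SiH:4](C)C`

Groups first, as drawn: O9 carries Si4, and Si4 in turn bears two methyl groups and one hydrogen; N6 carries a methyl group; C5 and C7 each bear one hydrogen; C1 bears a methoxymethyl group. The reaction as drawn: `COC[C:1](/[CH:5]=[N:6]/C)=[CH:7]/[O:9][SiH:4](C)C>>COC/[C:1](=[CH:5]/[N:6](C)[SiH:4](C)C)[CH:7]=[O:9]`. The step drawn here, read from left to right, is a 1,5-shift of a silyl group from oxygen to nitrogen. The reactant, `C/[N:6]=[CH:5]/[C:1](=[CH:7]\[O:9][SiH:4](C)C)COC`, is a silyl enol ether with an imine attached at C1. C1 is double-bonded to C7 and single-bonded to C5, C7 holds O9 by a single bond, and C5 is double-bonded to N6. O9, C7, C1, C5 and N6 make an unbranched chain of five atoms, with Si4 on the oxygen end and nothing but the methyl group on the nitrogen end. Neither structure has a formal charge drawn on it. At silicon, N6-Si4 forms and O9-Si4 breaks. Along the chain, C7-O9 rises to a double bond, C5-C1 rises to a double bond, N6-C5 drops to a single bond and C1-C7 drops to a single bond. The product, `COC/[C:1]([CH:7]=[O:9])=[CH:5]/[N:6](C)[SiH:4](C)C`, is new in two places: C7 is now an aldehyde carbon, and N6 now bears Si4, its methyl group and C5, as the nitrogen of an enamine. B3LYP-D3(BJ)/def2-SVP for energies, geometries and harmonic frequencies alike, an ideal gas at 298.15 K and 1 atm; in this class one molecule passes through the saddle point, and barriers count from the reactant at its lowest located minimum. A free energy of activation holds more than the electronic barrier: the changes in zero-point energy and thermal enthalpy, and the entropy change times minus the temperature. This step's barrier goes from 3.5 kcal/mol in electronic energy to 6.2 kcal/mol in free energy: by +2.7 kcal/mol. Over 65 counted steps of the class: a median correction of +2.3 kcal/mol, +1.5 kcal/mol to +3.5 kcal/mol for four in five; this step's correction lies inside that range. With only the electronic barrier of a further step in hand: add 2.3 kcal/mol, keep 1.2 kcal/mol as margin; at least four of five counted steps lay inside. Tried on this step: 3.5 kcal/mol and 2.3 kcal/mol add up to 5.8 kcal/mol; the calculation gives 6.2 kcal/mol: 0.4 kcal/mol off, inside the margin.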